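`C[Si](C)(C)C[C:4]1=[C:1](C)[C:9](=[O:2])[C:10](=[O:3])[O:5]1`

I start with what hangs on the ring. The ring has five atoms. Going round it, they are O5, C10, C9, C1 and C4. C4 carries the trimethylsilylmethyl group, which puts the silicon one carbon away from the ring, and C1 carries a methyl group. C1 and C4 share the ring double bond. C9 and C10 are neighbouring carbonyl carbons, with O2 on C9 and O3 on C10, and O5 joins C10 to C4.

The reaction as drawn is `C[Si](C)(C)C[C:4]1=[C:1](C)[C:9](=[O:2])[C:10](=[O:3])[O:5]1>>C[Si](C)(C)C[C:4]([C:1](C)=[C:9]=[O:2])=[O:5].[C-:10]#[O+:3]`. As drawn, from left to right, this step is a loss of carbon monoxide from a furan-2,3-dione to an alpha-oxoketene. Two bonds break, O5-C10 and C10-C9, and C10 leaves with O3. C4 ends as a ketone carbon carrying O5, and C9 ends as the ketene carbon carrying O2.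

From these structures the forecaster reasoned that C10-C9, a single bond between two carbonyl carbons, should be the weak link and should stretch first. The forecaster expected O5-C10 to resist lengthening because it credited that bond with partial double-bond character. The forecaster pictured a single stage with no intermediate on the way. The forecaster argued that losing carbon monoxide from a ring would be uphill, so the transition state should be late, with the carbon monoxide mostly formed. The forecaster guessed a figure for the barrier from the heating that such a loss would need.

Now for the computed path. What follows is electronic energy at B3LYP-D3(BJ)/def2-SVP in the gas phase wherever nothing else is named, with each barrier counted from the minimum at the reactant end of the path. The bond orders are of Wiberg's kind, in the IAO basis and the charges are IAO charges.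

The bonds to watch are the two ring bonds at C10, O5-C10 and C10-C9. In the calculation, at 1% of the stretch of the path in which the bonds change the electronic energy at B3LYP-D3(BJ)/def2-SVP in the gas phase is 5.1 kcal/mol above the minimum at the reactant end of the path, with O5-C10 at 1.45 Å (bond order 0.90), C10-C9 at 1.64 Å (0.83).

Where does the transition state lie? The transition state comes at 54% of the stretch of the path in which the bonds change. The saddle point stands at a barrier of 32.4 kcal/mol in electronic energy above the minimum at the reactant end of the path at B3LYP-D3(BJ)/def2-SVP in the gas phase. A second figure for the same climb is a barrier of 31.7 kcal/mol in electronic energy above the minimum at the reactant end of the path at ωB97M-V/def2-TZVP//B3LYP-D3(BJ)/def2-SVP in the gas phase. The blind forecast of 33.0 kcal/mol for the barrier in electronic energy above the minimum at the reactant end of the path at B3LYP-D3(BJ)/def2-SVP in the gas phase lies 0.6 kcal/mol over the calculated value and counts as a hit. The blind forecast that the transition state would be late holds: judged by how far the bond changes have come, the transition state is late. As for the shape of the path, the forecast that the path would run in one stage holds: along the path the bonds change in one stage.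

Now the sequence at C10. O5-C10 reaches half of its change at 27% of the stretch of the path in which the bonds change. C10-C9 reaches half of its change at 41% of that stretch. The blind forecast that C10-C9 would change before O5-C10 along the path is one that these numbers lean against: they put O5-C10 ahead, though not by enough on every measure for a firm call.

Past the saddle point, the same two bonds are the ones to read.

Then, at 97% of the stretch of the path in which the bonds change the electronic energy at B3LYP-D3(BJ)/def2-SVP in the gas phase is 28.5 kcal/mol above the minimum at the reactant end of the path, with O5-C10 at 2.46 Å (bond order 0.08), C10-C9 at 2.72 Å (0.04). At 97% of that stretch the path is not yet at its end: the energy there lies 6.6 kcal/mol above the minimum at the product end of the path. The calculation gives a reaction energy of 21.9 kcal/mol in electronic energy between the minima at the two ends of the path at B3LYP-D3(BJ)/def2-SVP in the gas phase.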